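Here is today's problem: `C[C:4](C[C:3](O)([OH:5])[CH2:8]O)=[O:1]>>C[C:4](C[C:3](O)=[O:5])([OH:1])[CH2:8]O`. What are the barrier and the reaction energy of this step? The convention for the answer is this: barriers are counted from the reactant as the data set optimised it on its own; unless something else is named they are given in electronic energy, in the gas phase, at B3LYP-D3/TZVP. The RGD1 data set gives the energies, at B3LYP-D3/TZVP; ours, on the set's geometries, are the bond orders and charges, at B3LYP-D3(BJ)/def2-SVP; the set assigned the saddle point to this reaction with a trained classifier, and it reports no path followed from it at a DFT level.

Now to the solution, and you begin with the drawn structures. The reactant `C[C:4](=[O:1])C[C:3](O)([OH:5])[CH2:8]O` has a ketone carbon C4, double-bonded to O1. One methylene group away sits C3, which carries two hydroxyl groups and the hydroxymethyl carbon C8. One of those hydroxyl groups is O5 with its hydrogen H5. The product `C[C:4]([OH:1])([CH2:8]O)C[C:3](=[O:5])O` is a single molecule, a carboxylic acid. What has changed between the two pictures? C8 is bonded to C4 in the product, so C8-C4 forms and C3-C8 breaks. The former H5 sits on O1 in the product, so O1-H5 forms and O5-H5 breaks. C3-O5 rises to a double bond, and C4-O1 drops to a single bond. The hydroxymethyl group and the hydrogen have both changed places, from the C3 side to the C4 side.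

What kind of transition state does that take? Count the reacting atoms round: C4, O1, H5, O5, C3, C8. They form a ring of six atoms.

How far has each bond come at the saddle point? You need a yardstick for that: the bond orders are of Wiberg's kind, in the IAO basis and the charges are IAO charges, at B3LYP-D3(BJ)/def2-SVP on the data set's geometries. For the hydrogen, the calculation gives a bond order of 0.57 for O1-H5 at the transition state and a bond order of 0.29 for O5-H5. Comparing these two by their share of change: O5-H5 and O1-H5 are about equally far along at the transition state. For the migrating carbon, the calculation gives a bond order of 0.26 for C8-C4 at the transition state and a bond order of 0.41 for C3-C8. In distances, the saddle point shows lengths of 2.36 Å for C8-C4 and 1.09 Å for O1-H5 and 2.10 Å for C3-C8 and 1.41 Å for O5-H5. Which of the two new bonds has come further? On that point, at the transition state, O1-H5 is further along than C8-C4. And the two carbon-oxygen bonds? The calculation gives a bond order of 1.37 for C3-O5 at the transition state and a bond order of 1.38 for C4-O1. Where does the saddle point stand overall? Here the four forming and breaking bonds have made 54% of their change in bond order on average, and the transition state is central.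

How high is the barrier, then, with a carbon group held between two carbons in that ring? The calculation gives a barrier of 63.3 kcal/mol in electronic energy at B3LYP-D3/TZVP in the gas phase (above the reactant as the data set optimised it on its own). And what separates the two sides in energy? The calculation gives a -8.4 kcal/mol reaction energy in electronic energy at B3LYP-D3/TZVP in the gas phase (between the molecules of the two sides, each as the data set optimised it on its own). For the way back, it gives a 71.7 kcal/mol reverse barrier in electronic energy at B3LYP-D3/TZVP in the gas phase (above the product as the data set optimised it on its own).

Answer: a barrier of 63.3 kcal/mol in electronic energy at B3LYP-D3/TZVP in the gas phase (above the reactant as the data set optimised it on its own); a reaction energy of -8.4 kcal/mol in electronic energy at B3LYP-D3/TZVP in the gas phase (between the molecules of the two sides, each as the data set optimised it on its own).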